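Which bonds have to be made and broken here, going by the atom labels? Look at the reaction as drawn: `O=C(c1cccc([C:5]2=[CH:9][C:2](=[O:3])[C:10](=[O:7])[O:6]2)c1)C(F)(F)F>>O=C(c1cccc([C:5]([CH:9]=[C:2]=[O:3])=[O:6])c1)C(F)(F)F.[C-:10]#[O+:7]`. The step drawn here, read from left to right, is a loss of carbon monoxide from a furan-2,3-dione to an alpha-oxoketene. Count the changes and you find two bonds that break, O6-C10 and C10-C2, and none that forms. What does the reactant look like? It has a five-membered ring of C5, C9, C2, C10 and O6, with O6 as the one ring oxygen. C10 carries O7 as a carbonyl oxygen and is bonded to C2, which carries O3 as its carbonyl oxygen, giving two adjacent carbonyl carbons. C5 is double-bonded to C9, bonded to O6, and bears the benzene ring. C9 carries the one hydrogen among the ring atoms. What about the benzene ring? It carries a trifluoroacetyl group meta to C5. Where do the atoms end up? C10 and O7 make up carbon monoxide, drawn with a triple bond, a negative formal charge on C10 and a positive one on O7. The ring opens to a chain. O6-C5 rises to a double bond, and C5 is now a ketone carbon between the benzene ring and C9. C9-C5 drops to a single bond. C2-C9 rises to a double bond, and C9, C2 and O3 make up the ketene unit, with C2 double-bonded to both neighbours.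

Every barrier here is an electronic energy at B3LYP-D3(BJ)/def2-SVP; every barrier is taken from the reactant at its lowest located minimum; the geometries are those optimised in the gas phase, and a solvent model enters by single-point energies on them. For this step a barrier of 31.0 kcal/mol in a conductor-like polarizable continuum model of acetonitrile stands beside one of 32.2 kcal/mol in the SMD (solvation model based on density) continuum model of acetonitrile: a change of +1.2 kcal/mol. With 368 steps of this class counted, the same change of model shifts the barrier by +1.2 kcal/mol in the median, and by +0.9 kcal/mol to +1.5 kcal/mol in eight of ten; this step is one of the counted; it lies within that span. With a further step of the class in view, to get the barrier in the SMD model of acetonitrile, add 1.2 kcal/mol to the one in the conductor-like model of acetonitrile; the margin on that is 0.3 kcal/mol (so far does the span reach from its median); the margin tells how well the one model's barrier can stand in for the other's, nothing on either model's accuracy. Put to this step, the rule gives 31.0 kcal/mol plus 1.2 kcal/mol, or 32.2 kcal/mol: to the tenth the barrier computed in the SMD model of acetonitrile; without the 1.2 kcal/mol of the rule the gap is 1.2 kcal/mol.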